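`Cl[B:4](Cl)[CH2:2]/[CH:3]=[CH:7]/C1CC1>>Cl[B:4](Cl)[C@H:7](C1CC1)[CH:3]=[CH2:2]`

`N#CC/[CH:7]=[CH:3]/[CH2:2][B:4](Cl)Cl>>N#CC[C@H:7]([CH:3]=[CH2:2])[B:4](Cl)Cl`

The pair shown is made of two reactions of a single class: each time, from left to right as drawn, a 1,3-borotropic shift of an allylboron compound.

The single change between the two reactions is the group on C7: a cyclopropyl ring in the cyclopropyl member, a cyanomethyl group in the cyanomethyl member. On the left-hand side of each member, B4 bears two chlorine atoms and is bonded to the methylene carbon C2, and C2 is joined to C3, which carries a double bond to C7. The right-hand side is an isomer of it, with B4 on C7 and a terminal vinyl group made of C3 and C2. In both members B4-C7 forms and B4-C2 breaks; C3-C7 drops to a single bond and C2-C3 rises to a double bond. The changed group stands directly on C7, an atom whose bonds change, on both sides of each reaction. In the cyclopropyl member a ring carbon is the atom attached to C7; in the cyanomethyl member it is a methylene carbon, which carries the cyano group.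

What is compared throughout is the reaction energy at B3LYP-D3(BJ)/def2-SVP in the gas phase; neither kind of energy has structures of its own: structures and harmonic frequencies are those of B3LYP-D3(BJ)/def2-SVP; both reaction energies are defined alike: the difference between the reactant and the product, each at its lowest located minimum, with the left-hand side subtracted; lower means more negative or less positive, and a lower member is named only where the two differ by more than 1.0 kcal/mol; zero-point correction means adding, for each molecule, the energy that its harmonic vibrations keep at absolute zero. The cyclopropyl member has a reaction energy of 4.1 kcal/mol in electronic energy, the cyanomethyl member one of 1.7 kcal/mol; the two differ by 2.4 kcal/mol, with the cyanomethyl member the lower. In the zero-point-corrected energy the reaction energy of the cyclopropyl member is 4.1 kcal/mol and that of the cyanomethyl member 1.9 kcal/mol: a difference of 2.2 kcal/mol, and the cyanomethyl member lies lower. Subtracting the cyclopropyl member's reaction energy from the cyanomethyl member's gives the energy of a formal exchange: the cyanomethyl member's reaction forwards, the cyclopropyl member's backwards. On going from electronic energy to the zero-point-corrected energy the reaction energy of the cyclopropyl member shifts by 0.0 kcal/mol, the one of the cyanomethyl member by +0.2 kcal/mol; that takes the difference from -2.4 kcal/mol to -2.2 kcal/mol: a change of 0.2 kcal/mol. The count for this class covers 128 pairs built from 93 reactions: a reaction energy shifts by 0.2 kcal/mol in the median, a difference by 0.4 kcal/mol (sizes only); eight in ten differences change by 0.5 kcal/mol at most; for the 103 pairs that can be ranked in electronic energy, the ranking in the zero-point-corrected energy is the same in 102, reversed in none and too close to call in 1; this pair was itself counted for the class. Looking ahead to the next pair of this class, take the difference in the zero-point-corrected energy to be its value in electronic energy: within 0.5 kcal/mol of that value eight times out of ten; in 102 of the 103 ranked pairs the lower member stays the same; single reaction energies are shifted no more than differences in this class: 0.2 kcal/mol against 0.4 kcal/mol in the median; the accuracy of the harmonic treatment is not what these counts test. In this pair the difference changes by 0.2 kcal/mol, within the rule's 0.5 kcal/mol; the cyanomethyl member stays the lower member, in electronic energy and in the zero-point-corrected energy.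

How often such an estimate holds was counted on some computed cases of the class; for further cases it may hold less often.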